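`C[SiH:8](C)[CH2:1][C:6](c1ccc(C(F)F)cc1)=[O:7]`

As a synthetic chemist I start with what the drawing gives me. Si8 carries two methyl groups and one hydrogen, and its fourth bond goes to the methylene carbon C1. C1 is joined to the carbonyl carbon C6. C6 holds the oxygen O7 by a double bond and also carries a benzene ring, and that ring has a difluoromethyl group at the position opposite C6. The three atoms C1, C6 and O7 form a short chain, with the silicon on the C1 end of it.

The reaction as drawn is `C[SiH:8](C)[CH2:1][C:6](c1ccc(C(F)F)cc1)=[O:7]>>C[SiH:8](C)[O:7][C:6](c1ccc(C(F)F)cc1)=[CH2:1]`. The step drawn here, read from left to right, is a 1,3-shift of a silyl group from carbon to oxygen.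

Reading across the arrow, Si8-O7 forms and Si8-C1 breaks. C1-C6 rises to a double bond and C6-O7 drops to a single bond. On the right of the arrow, C1 is the methylene end of a carbon-carbon double bond, and O7 carries both Si8 and C6. The benzene ring with its difluoromethyl group and the two methyl groups on Si8 read the same on both sides of the arrow.

Two conventions come next, for the numbers along the path. Bond orders are Wiberg bond orders in the IAO basis and charges are IAO charges. Unless something else is named, an energy here is an electronic energy at B3LYP-D3(BJ)/def2-SVP in the gas phase, and a barrier is counted from the minimum at the reactant end of the path. The path has a single stage.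

The bonds to watch on the way are the two at the silicon, Si8-O7 and Si8-C1. 24% into the stretch of the path in which the bonds change, the electronic energy at B3LYP-D3(BJ)/def2-SVP in the gas phase stands at 21.9 kcal/mol above the minimum at the reactant end of the path; Si8-O7 is 2.20 Å long (bond order 0.17), Si8-C1 is 2.03 Å long (0.73).

Where does the transition state lie for the move of Si8 from C1 to O7? The transition state comes at 54% of the stretch of the path in which the bonds change. Judged by how far the bond changes have come at the transition state, 54% on average (under 40% early, over 60% late), the transition state is central; the per cent of the stretch says where it lies on the way, which is another measure.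

How high is the transition state that carries Si8 from C1 to O7? The climb comes to a barrier of 32.2 kcal/mol in electronic energy above the minimum at the reactant end of the path at B3LYP-D3(BJ)/def2-SVP in the gas phase. Right beside it stands a barrier of 28.5 kcal/mol in electronic energy above the minimum at the reactant end of the path at ωB97M-V/def2-TZVP//B3LYP-D3(BJ)/def2-SVP in the gas phase.

Look again at Si8-O7 and Si8-C1. 99% into the stretch of the path in which the bonds change, the electronic energy at B3LYP-D3(BJ)/def2-SVP in the gas phase stands at 12.3 kcal/mol above the minimum at the reactant end of the path; Si8-O7 is 1.74 Å long (bond order 0.69), Si8-C1 is 2.75 Å long (0.03). The point at 99% of that stretch is not the path's end: its energy stands 18.0 kcal/mol above the minimum at the product end of the path. For the step as a whole, the calculation gives a reaction energy of -5.7 kcal/mol in electronic energy between the minima at the two ends of the path at B3LYP-D3(BJ)/def2-SVP in the gas phase.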